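This discussion concerns a case in which the forecaster worked from drawn structures alone. It could see the two reactants, the product, the list of bonds that change, the level, the medium and the questions put to it. It could see no number of the calculation: no energy, no distance, no bond order. The reaction as drawn is `CC(C)/[CH:8]=[S+:2]/[O-:7].C[C:9](C(F)F)=[CH2:3]>>CC(C)[C@@H:8]1[S:2][O:7][CH2:3][C@:9]1(C)C(F)F`. As drawn, from left to right, this step is a 1,3-dipolar cycloaddition of a sulfine (a thiocarbonyl oxide) to an alkene. Partner A is `CC(C)/[CH:8]=[S+:2]/[O-:7]`, which bears S2, O7 and C8, and partner B is `[CH2:3]=[C:9](C)C(F)F`, which bears C3 and C9.

Read from the drawing, C8 carries an isopropyl group and a hydrogen and is double-bonded to S2, which in turn bears O7. On the other molecule, C9 carries a methyl group and a difluoromethyl group and is double-bonded to the methylene carbon C3. The product is a five-membered ring running S2, O7, C3, C9, C8 and back to S2. Two bonds form, C8-C9 and O7-C3. C8-S2 and C9-C3 each drop to a single bond.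

From these structures the forecaster reasoned toward the look of the saddle point. It reasoned that the two new bonds should be unequal. C8-C9 was expected to be the longer contact because it would join the carbon with the isopropyl group to a carbon that would become quaternary. The forecaster reasoned that O7-C3 would advance further because a small oxygen would meet an open methylene end. With one bond advanced and the other less so, the forecaster concluded that the transition state would sit midway along the reaction coordinate. The forecaster thought that the difluoromethyl group would pull electron density from the alkene and would help the oxygen end of partner A. It reasoned as well that the substituted alkene and the neutral sulfine would keep the barrier above a trivial value. From these two considerations the forecaster inferred a figure for the barrier.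

The calculation takes up these questions in turn, beginning with the geometry. The path has a single stage. The transition state is exo, and its reacting atoms form a ring of five atoms. Endo and exo go by the alkene's methyl group here, and not by its difluoromethyl group. Among the contacts that will become the new ring bonds, the optimised saddle point has a C8-C9 distance of 2.31 Å at the transition state; the forecast of 2.35 Å for C8-C9 was 0.04 Å too long, which counts as a hit. Its partner in the ring closure shows an O7-C3 distance of 2.04 Å; the forecast of 2.05 Å for O7-C3 was 0.01 Å too long, which counts as a hit. Once the ring has closed, the computed structure has a C8-C9 distance of 1.56 Å at the product end of the path and an O7-C3 distance of 1.42 Å.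

How far these bonds have come is a matter of bond order, and here the bond orders are of Wiberg's kind, in the IAO basis, at B3LYP-D3(BJ)/def2-SVP. The two new bonds carry a bond order of 0.35 for C8-C9 at the transition state and a bond order of 0.39 for O7-C3. The other three bonds of the ring carry a bond order of 1.33 for C8-S2, a bond order of 1.46 for C9-C3 and a bond order of 1.12 for S2-O7. The bond orders can also be read as progress toward the ring: C8-C9 has covered 36% of the way to its product bond order, and O7-C3 has covered 40% of the way to its product bond order. At the transition state, O7-C3 and C8-C9 are about equally far along. On average the two forming bonds stand at 38% of their change in bond order at the transition state. On where the saddle point lies along the path, the blind forecast that the transition state would be central does not hold: the saddle point is early.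

The energies remain. They come under one convention: what follows is electronic energy at ωB97M-V/def2-TZVP on geometries from B3LYP-D3(BJ)/def2-SVP in the gas phase wherever nothing else is named, with each barrier counted from the separated molecules. Across the whole step the calculation has a reaction energy in electronic energy between the separate, relaxed molecules of the two sides at ωB97M-V/def2-TZVP//B3LYP-D3(BJ)/def2-SVP in the gas phase that comes to -32.6 kcal/mol.

The orbitals of the two partners come next. Partner A has the HOMO of partner A at -6.7 eV at B3LYP-D3(BJ)/def2-SVP and the LUMO of partner A at -1.9 eV at B3LYP-D3(BJ)/def2-SVP. Partner B has the HOMO of partner B at -7.6 eV at B3LYP-D3(BJ)/def2-SVP and the LUMO of partner B at -0.4 eV at B3LYP-D3(BJ)/def2-SVP. Pairing the occupied orbital of one partner with the empty orbital of the other gives two gaps: the gap from the HOMO of partner B to the LUMO of partner A at B3LYP-D3(BJ)/def2-SVP, 5.7 eV, is smaller than the gap from the HOMO of partner A to the LUMO of partner B at B3LYP-D3(BJ)/def2-SVP, 6.3 eV.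

The saddle point can also be taken apart into what each partner pays for its new shape and what the two gain from meeting. The electronic distortion energy of partner B at B3LYP-D3(BJ)/def2-SVP in the gas phase, 11.8 kcal/mol, is smaller than that of partner A, 13.6 kcal/mol. Against those two costs stands an electronic interaction energy of -15.9 kcal/mol between the two distorted partners at the transition state at B3LYP-D3(BJ)/def2-SVP in the gas phase. The 13.6 kcal/mol of electronic energy to distort partner A, the 11.8 kcal/mol of electronic energy to distort partner B and the electronic interaction energy of -15.9 kcal/mol between them add up to the barrier of 9.5 kcal/mol in electronic energy above the separated molecules at B3LYP-D3(BJ)/def2-SVP in the gas phase.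

In the calculation, the barrier on which this discussion rests is a barrier of 21.9 kcal/mol in electronic energy above the separated molecules at ωB97M-V/def2-TZVP//B3LYP-D3(BJ)/def2-SVP in the gas phase. The blind forecast of 22.0 kcal/mol for the barrier in electronic energy above the separated molecules at ωB97M-V/def2-TZVP//B3LYP-D3(BJ)/def2-SVP in the gas phase was 0.1 kcal/mol too high, which counts as a hit.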